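What do the two molecules of this step look like, and which bonds differ between its two sides?

Start with the groups as drawn in `N#C[C:8]1=[CH:7][CH:3]=[CH:4]CC1.C[C:1]#[C:6]C#N>>C[C:1]1=[C:6](C#N)[C@@H:4]2CC[C@@:8]1(C#N)[CH:7]=[CH:3]2`: a cyano group sits on C8 of the ring, a hydrogen on C4, a methyl group on C1 of the alkyne and a cyano group on C6.

The step drawn here, read from left to right, is a Diels-Alder reaction with an alkyne as the dienophile.

The diene `N#C[C:8]1=[CH:7][CH:3]=[CH:4]CC1` is a six-membered carbon ring. C8-C7 and C3-C4 are its double bonds, C7-C3 is the single bond between them, and two methylene carbons link C4 to C8 along the far side of the ring. The alkyne `C[C:1]#[C:6]C#N` has its triple bond between C1 and C6. The right side is one molecule, `C[C:1]1=[C:6](C#N)[C@H:4]2[CH:3]=[CH:7][C@:8]1(C#N)CC2`. In it, C8-C1 is a new bond and C4-C6 is a new bond. C8-C7 drops to a single bond, C3-C4 drops to a single bond, and C7-C3 rises to a double bond. C1-C6 is a double bond here. C4 and C8 are now joined by three bridges of two carbons each: C3 and C7, C6 and C1, and the two methylene carbons. The new six-membered ring runs through C8, C1, C6, C4, C3 and C7.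

Each reaction energy is taken between the separate, relaxed molecules of the two sides; the geometries come from B3LYP-D3(BJ)/def2-SVP and stay the same at both levels; all energies are electronic energies in the gas phase.

The reaction energy of this step is -44.4 kcal/mol at B3LYP-D3(BJ)/def2-SVP, -38.5 kcal/mol at B3LYP-D3(BJ)/def2-TZVP: a shift of +5.9 kcal/mol.

In this class, with 121 steps counted, the shift has its median at +5.7 kcal/mol; +4.9 kcal/mol to +8.3 kcal/mol holds eight of ten; this step, one of those counted, lies inside that span.

For a further step in this class, the reaction energy at B3LYP-D3(BJ)/def2-TZVP is estimated as the one at B3LYP-D3(BJ)/def2-SVP plus 5.7 kcal/mol, usually to within 2.6 kcal/mol, as far as that span reaches from the median; it is the shift's spread that the margin measures: how near either level comes to the true value is another matter.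

On this step: -44.4 kcal/mol plus 5.7 kcal/mol gives -38.7 kcal/mol, against -38.5 kcal/mol at B3LYP-D3(BJ)/def2-TZVP; the two values lie 0.2 kcal/mol apart, inside the margin.

How often such an estimate holds was counted on some computed cases of the class; for further cases it may hold less often.

With the geometries unchanged, a better level, ωB97M-V/def2-TZVP, gives this step a reaction energy of -49.1 kcal/mol.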